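`N#CC[C:4](=[O:1])[CH:6]=[C:10]=[O:2].[CH2:9]=[O:7]`

Two bonds have to be made: O1-C9 forms and C10-O7 forms. No bond is broken outright. The partners are `N#CC[C:4](=[O:1])[CH:6]=[C:10]=[O:2]` and `[CH2:9]=[O:7]`, and the product is `N#CC[C:4]1=[CH:6][C:10](=[O:2])[O:7][CH2:9][O:1]1`. As drawn, O1-C4 drops to a single bond, C4-C6 rises to a double bond, C6-C10 drops to a single bond, and C9-O7 drops to a single bond. The drawn product holds a ring of six atoms, and the cyanomethyl group on C4 takes no part in the change.

How high is the barrier of this one step? The question has several answers, and each depends on what is counted and from where. Which kind of energy is meant? And where does the count begin?

A convention comes before any number: the level is ωB97M-V/def2-TZVP//B3LYP-D3(BJ)/def2-SVP in the gas phase and the energies are given in electronic energy, unless something else is named; a barrier is counted from the separated molecules. For the bare saddle point the calculation finds a barrier in electronic energy above the separated molecules at ωB97M-V/def2-TZVP//B3LYP-D3(BJ)/def2-SVP in the gas phase that comes to 3.1 kcal/mol.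

What does the vibrating molecule add? With the zero-point term included, the same saddle point has a barrier in electronic energy with zero-point energy above the separated molecules at ωB97M-V/def2-TZVP//B3LYP-D3(BJ)/def2-SVP in the gas phase that comes to 5.5 kcal/mol. The thermal step beyond that leads to a barrier in enthalpy above the separated molecules at ωB97M-V/def2-TZVP//B3LYP-D3(BJ)/def2-SVP in the gas phase that comes to 4.5 kcal/mol.

What is the free energy of activation? It is the difference in free energy between the transition state and the chosen starting point, the quantity that enters the rate constant in transition state theory. Here the computed value is a barrier in free energy (harmonic, 1 atm) above the separated molecules at ωB97M-V/def2-TZVP//B3LYP-D3(BJ)/def2-SVP in the gas phase that comes to 16.9 kcal/mol. Seen at the level of the geometry itself, going from electronic energy to free energy (harmonic, 1 atm) at B3LYP-D3(BJ)/def2-SVP in the gas phase raises the barrier, counted from the separated molecules, by 13.7 kcal/mol.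

How are the soft vibrations handled? With the other treatment of them, the step shows a barrier in free energy (low modes after Grimme, 1 atm) above the separated molecules at ωB97M-V/def2-TZVP//B3LYP-D3(BJ)/def2-SVP in the gas phase that comes to 17.1 kcal/mol.

Which standard state is meant? For the harmonic count at the other standard state, the result is a barrier in free energy (harmonic, 1 M) above the separated molecules at ωB97M-V/def2-TZVP//B3LYP-D3(BJ)/def2-SVP in the gas phase that comes to 15.0 kcal/mol.

From where is the count taken? The two partners form a complex on their way to the saddle point, and this complex is a second starting point. Counted from it, the saddle point has a barrier in electronic energy above the complex of the two partners at ωB97M-V/def2-TZVP//B3LYP-D3(BJ)/def2-SVP in the gas phase that comes to 7.9 kcal/mol. In free energy the same starting point leads to a barrier in free energy (harmonic, 1 atm) above the complex of the two partners at ωB97M-V/def2-TZVP//B3LYP-D3(BJ)/def2-SVP in the gas phase that comes to 11.5 kcal/mol.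

How far apart do the two starting points lie at the level of the geometry? There, counted from the complex of the two partners the barrier in electronic energy at B3LYP-D3(BJ)/def2-SVP in the gas phase is 6.5 kcal/mol higher than counted from the separated molecules. One caution: in a basis of this size each partner borrows the other's basis functions once the two are close, which lowers the complex and the transition state by a few kcal/mol against the separated molecules (basis-set superposition).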